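Look at the drawing with me: `Br[C:5]#[N+:7][O-:1].C[CH:6]=[O:9]>>C[C@@H:6]1[O:1][N:7]=[C:5](Br)[O:9]1`. What sits on the atoms that react? C5 bears a bromine and is triply bonded to N7, and N7 bears O1. On the other molecule, C6 bears a methyl group and one hydrogen, and it is doubly bonded to O9.

The step drawn here, read from left to right, is a 1,3-dipolar cycloaddition of a nitrile oxide to a carbonyl group.

Partner A is `[O-:1][N+:7]#[C:5]Br`, which bears O1, C5 and N7, and partner B is `C[CH:6]=[O:9]`, which bears C6 and O9.

Which bonds have to form? C5-O9 forms and O1-C6 forms, so a five-membered ring closes through C6, O1, N7, C5 and O9. What else differs between the two sides of the drawing? O9-C6 drops to a single bond. C5-N7 is drawn triple on the left and double on the right. That leaves plenty open. How long are the new bonds at the transition state? How far has each come? Which partner gives electrons, and what does it cost to bend each one into shape?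

Start with the geometry. The optimised structure has C5-O9 at 1.98 Å and O1-C6 at 2.14 Å at the transition state. For comparison, the ring in the product has a C5-O9 distance of 1.35 Å at the product end of the path and an O1-C6 distance of 1.43 Å.

Now for the progress of the bonds. By bond order is meant the Wiberg bond order in the IAO basis, by charge the IAO charge, at B3LYP-D3(BJ)/def2-SVP. In the calculation, C5-O9 has made 28% of its change in bond order at the transition state, and O1-C6 has made 30% of its change in bond order. O1-C6 and C5-O9 are about equally far along at the transition state. And the two bonds drawn with a change of multiplicity? There you find a bond order of 2.09 for C5-N7 at the transition state and a bond order of 1.58 for O9-C6. Where does this point lie between the two ends? The transition state is early, and the path has a single stage.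

So which way do electrons go? At this point, partner A has given up 0.04 e of charge at the transition state, and partner B has taken up 0.04 e of charge at the transition state.

We turn to energies next. The setting, unless another is named: electronic energy, PBE0-D3(BJ)/def2-SVP//B3LYP-D3(BJ)/def2-SVP, the gas phase, with a barrier measured from the complex of the two partners. What does the bending cost? Here, the electronic distortion energy of partner B at B3LYP-D3(BJ)/def2-SVP in the gas phase, 4.7 kcal/mol, is smaller than that of partner A, 21.5 kcal/mol. What do the bent partners gain from each other? The calculation finds an electronic interaction energy of -17.0 kcal/mol between the two distorted partners at the transition state at B3LYP-D3(BJ)/def2-SVP in the gas phase.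

How high is the barrier, then? The climb comes out as a 15.3 kcal/mol barrier at PBE0-D3(BJ)/def2-SVP//B3LYP-D3(BJ)/def2-SVP in the gas phase, in electronic energy, above the complex of the two partners. And where does the step end? It ends with a reaction energy of -37.3 kcal/mol at PBE0-D3(BJ)/def2-SVP//B3LYP-D3(BJ)/def2-SVP in the gas phase, in electronic energy, between the minima at the two ends of the path.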